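`Clc1cccc(-c2cccc[n:3]2)c1.[CH2:9]1[O:1][O:4]1`

Look at the drawing before you think of any energy. N3 is the nitrogen of a six-membered ring, and one of the two ring carbons next to it carries a phenyl ring with a chlorine at the meta position. The other partner is a three-membered ring of C9, O1 and O4, so its two oxygens are bonded to each other and each is bonded to a methylene carbon. Here is the step: `Clc1cccc(-c2cccc[n:3]2)c1.[CH2:9]1[O:1][O:4]1>>Clc1cccc(-c2cccc[n+:3]2[O-:1])c1.[CH2:9]=[O:4]`. As drawn, from left to right, this step is an oxidation of a pyridine at nitrogen to its N-oxide by a dioxirane.

Which bonds change? N3-O1 forms. O1-O4 breaks, and O1-C9 breaks. O4-C9 rises to a double bond. On the right, N3 bears a positive formal charge and O1 a negative one. How high is the barrier for this step? And how far does the number depend on the level you ask?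

The saddle point and the minima on both sides were optimised at B3LYP-D3(BJ)/def2-SVP, and every other level here is a single point on those structures. The level is B3LYP-D3(BJ)/def2-SVP in the gas phase, the energies are given in electronic energy and a barrier is counted from the separated molecules, unless something else is named. What does the geometry's own level say? The calculation arrives at a 9.6 kcal/mol barrier at B3LYP-D3(BJ)/def2-SVP in the gas phase, in electronic energy, above the separated molecules.

Now take the other names one at a time. One level keeps the basis set, and there you find a 14.4 kcal/mol barrier at B3LYP/def2-SVP//B3LYP-D3(BJ)/def2-SVP in the gas phase, in electronic energy, above the separated molecules. Another changes the basis set, and it yields a 9.3 kcal/mol barrier at B3LYP-D3(BJ)/6-31G(d)//B3LYP-D3(BJ)/def2-SVP in the gas phase, in electronic energy, above the separated molecules. What about a second functional? On the same structures, you meet an 18.6 kcal/mol barrier at ωB97X-D/def2-SVP//B3LYP-D3(BJ)/def2-SVP in the gas phase, in electronic energy, above the separated molecules. With a second basis set, that functional yields a 15.5 kcal/mol barrier at ωB97X-D/6-311+G(d,p)//B3LYP-D3(BJ)/def2-SVP in the gas phase, in electronic energy, above the separated molecules. The last name in the series brings a 20.3 kcal/mol barrier at ωB97M-V/def2-TZVP//B3LYP-D3(BJ)/def2-SVP in the gas phase, in electronic energy, above the separated molecules.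

Now the reaction energies, in the same order of levels. The geometry's own level has a reaction energy of -32.0 kcal/mol at B3LYP-D3(BJ)/def2-SVP in the gas phase, in electronic energy, between the separate, relaxed molecules of the two sides. Next in line stands a reaction energy of -30.7 kcal/mol at B3LYP/def2-SVP//B3LYP-D3(BJ)/def2-SVP in the gas phase, in electronic energy, between the separate, relaxed molecules of the two sides. Then you read a reaction energy of -28.2 kcal/mol at B3LYP-D3(BJ)/6-31G(d)//B3LYP-D3(BJ)/def2-SVP in the gas phase, in electronic energy, between the separate, relaxed molecules of the two sides. The second functional contributes a reaction energy of -29.3 kcal/mol at ωB97X-D/def2-SVP//B3LYP-D3(BJ)/def2-SVP in the gas phase, in electronic energy, between the separate, relaxed molecules of the two sides. Its second basis set contributes a reaction energy of -29.8 kcal/mol at ωB97X-D/6-311+G(d,p)//B3LYP-D3(BJ)/def2-SVP in the gas phase, in electronic energy, between the separate, relaxed molecules of the two sides. The series closes with a reaction energy of -25.3 kcal/mol at ωB97M-V/def2-TZVP//B3LYP-D3(BJ)/def2-SVP in the gas phase, in electronic energy, between the separate, relaxed molecules of the two sides.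

How far does each barrier lie from the value of the geometry's own level? Go through the names once again. In electronic energy in the gas phase, the change from B3LYP-D3(BJ)/def2-SVP to B3LYP/def2-SVP//B3LYP-D3(BJ)/def2-SVP raises the barrier, counted from the separated molecules, by 4.8 kcal/mol. Now the next name: in electronic energy in the gas phase, the change from B3LYP-D3(BJ)/def2-SVP to B3LYP-D3(BJ)/6-31G(d)//B3LYP-D3(BJ)/def2-SVP moves the barrier, counted from the separated molecules, by 0.3 kcal/mol: the two values count as about the same. Turn to the second functional. In electronic energy in the gas phase, the change from B3LYP-D3(BJ)/def2-SVP to ωB97X-D/def2-SVP//B3LYP-D3(BJ)/def2-SVP raises the barrier, counted from the separated molecules, by 9.0 kcal/mol. With its second basis set, in electronic energy in the gas phase, the change from B3LYP-D3(BJ)/def2-SVP to ωB97X-D/6-311+G(d,p)//B3LYP-D3(BJ)/def2-SVP raises the barrier, counted from the separated molecules, by 5.9 kcal/mol. And the last name? In electronic energy in the gas phase, the change from B3LYP-D3(BJ)/def2-SVP to ωB97M-V/def2-TZVP//B3LYP-D3(BJ)/def2-SVP raises the barrier, counted from the separated molecules, by 10.7 kcal/mol.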